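Here is my step: `COC(=O)[C:1]#[N+:5][O-:7].COC(=O)[C:8]#[C:3]C(F)(F)F>>COC(=O)[c:1]1[n:5][o:7][c:8](C(=O)OC)[c:3]1C(F)(F)F`. Two bonds have to be made: C1-C3 and O7-C8. The drawing marks none as broken outright. I read the groups off the product. C1 carries one ester group, C8 carries the other ester group, and C3 carries the trifluoromethyl group. The product ring holds C1, N5, O7, C8 and C3, so it has five atoms.

The step drawn here, read from left to right, is a 1,3-dipolar cycloaddition of a nitrile oxide to an alkyne.

At the saddle point the reacting atoms form a ring of five atoms. I take that saddle point and the minima on both sides as optimised at B3LYP-D3(BJ)/def2-SVP. Every other level I visit is a single point on those geometries. Two questions stay open. How high is the barrier at the level of the geometries? How far does that number differ from one level to the next? I also want the reaction energy beside each barrier.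

I fix my frame now. The setting, unless another is named: electronic energy, B3LYP-D3(BJ)/def2-SVP, the gas phase, with a barrier measured from the separated molecules.

I start at the geometry's own level. The calculation gives a 6.3 kcal/mol barrier at B3LYP-D3(BJ)/def2-SVP in the gas phase, in electronic energy, above the separated molecules. For the step as a whole I have a reaction energy of -83.7 kcal/mol at B3LYP-D3(BJ)/def2-SVP in the gas phase, in electronic energy, between the separate, relaxed molecules of the two sides.

Now I hold the geometries and change the level. What does B3LYP/def2-SVP say of the barrier? This single point yields a 13.3 kcal/mol barrier at B3LYP/def2-SVP//B3LYP-D3(BJ)/def2-SVP in the gas phase, in electronic energy, above the separated molecules. The two sides of the reaction stand apart by a reaction energy of -76.3 kcal/mol at B3LYP/def2-SVP//B3LYP-D3(BJ)/def2-SVP in the gas phase, in electronic energy, between the separate, relaxed molecules of the two sides. I write down the shift. In electronic energy in the gas phase, the change from B3LYP-D3(BJ)/def2-SVP to B3LYP/def2-SVP//B3LYP-D3(BJ)/def2-SVP raises the barrier, counted from the separated molecules, by 7.0 kcal/mol.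

On to the next name, and I take its two basis sets in turn. With M06-2X/6-31G(d) I get a 9.2 kcal/mol barrier at M06-2X/6-31G(d)//B3LYP-D3(BJ)/def2-SVP in the gas phase, in electronic energy, above the separated molecules. The reaction side reads as a reaction energy of -93.6 kcal/mol at M06-2X/6-31G(d)//B3LYP-D3(BJ)/def2-SVP in the gas phase, in electronic energy, between the separate, relaxed molecules of the two sides. Its shift goes in my notes. In electronic energy in the gas phase, the change from B3LYP-D3(BJ)/def2-SVP to M06-2X/6-31G(d)//B3LYP-D3(BJ)/def2-SVP raises the barrier, counted from the separated molecules, by 2.9 kcal/mol.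

Same name, other basis set. With M06-2X/def2-TZVP I find a 13.9 kcal/mol barrier at M06-2X/def2-TZVP//B3LYP-D3(BJ)/def2-SVP in the gas phase, in electronic energy, above the separated molecules. Alongside it stands a reaction energy of -84.4 kcal/mol at M06-2X/def2-TZVP//B3LYP-D3(BJ)/def2-SVP in the gas phase, in electronic energy, between the separate, relaxed molecules of the two sides. Again the shift. In electronic energy in the gas phase, the change from B3LYP-D3(BJ)/def2-SVP to M06-2X/def2-TZVP//B3LYP-D3(BJ)/def2-SVP raises the barrier, counted from the separated molecules, by 7.6 kcal/mol.

Two levels remain. What does ωB97M-V/def2-TZVP give? It yields a 10.9 kcal/mol barrier at ωB97M-V/def2-TZVP//B3LYP-D3(BJ)/def2-SVP in the gas phase, in electronic energy, above the separated molecules, with a reaction energy of -88.6 kcal/mol at ωB97M-V/def2-TZVP//B3LYP-D3(BJ)/def2-SVP in the gas phase, in electronic energy, between the separate, relaxed molecules of the two sides. I record the shift. In electronic energy in the gas phase, the change from B3LYP-D3(BJ)/def2-SVP to ωB97M-V/def2-TZVP//B3LYP-D3(BJ)/def2-SVP raises the barrier, counted from the separated molecules, by 4.6 kcal/mol.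

The last stop comes now. The same geometries carry a 12.3 kcal/mol barrier at ωB97X-D/6-311+G(d,p)//B3LYP-D3(BJ)/def2-SVP in the gas phase, in electronic energy, above the separated molecules. The step as a whole comes to a reaction energy of -85.0 kcal/mol at ωB97X-D/6-311+G(d,p)//B3LYP-D3(BJ)/def2-SVP in the gas phase, in electronic energy, between the separate, relaxed molecules of the two sides. One shift is left to write down. In electronic energy in the gas phase, the change from B3LYP-D3(BJ)/def2-SVP to ωB97X-D/6-311+G(d,p)//B3LYP-D3(BJ)/def2-SVP raises the barrier, counted from the separated molecules, by 6.0 kcal/mol.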